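As drawn, the reactant `COC(=O)O[C@@H]1C[C@@H:2]2[CH:8]=[CH:1][C@H:5]1[N:4]=[N:9]2` carries one substituent, a methyl carbonate group, bound through oxygen to a ring carbon that stands next to C5, while the ring carbon next to C2 is a methylene carbon. These two carbons are bonded to each other and form a saturated bridge. The carbonate oxygen on that bridge is two bonds from C5 and three bonds from C2. Neither C2 nor C5 bears a group of its own: each is a bridgehead with one hydrogen, one nitrogen neighbour, one alkene carbon neighbour and one carbon of the saturated bridge. Three bridges of two atoms each connect the bridgeheads: N4 and N9, joined by a double bond; C8 and C1, joined by a double bond; and the saturated pair. N4 and N9 bear no substituent, and C8 and C1 bear one hydrogen each. No atom carries a formal charge on either side of the step. With the same labels, the whole step is `COC(=O)O[C@@H]1C[C@@H:2]2[CH:8]=[CH:1][C@H:5]1[N:4]=[N:9]2>>COC(=O)O[C@@H]1C[CH:2]=[CH:8][CH:1]=[CH:5]1.[N:9]#[N:4]`. As drawn, from left to right, this step is a retro-Diels-Alder loss of dinitrogen from the bicyclic adduct of an azine and an alkene. Two bonds break: C2-N9 and N4-C5. Each joins a bridgehead carbon to a nitrogen, so the two nitrogen atoms leave as one molecule, dinitrogen, `[N:9]#[N:4]`. N9-N4 rises to a triple bond. The carbon skeleton stays in one ring and comes out as `COC(=O)O[C@H]1[CH:5]=[CH:1][CH:8]=[CH:2]C1`, a six-membered ring with two double bonds joined through one single bond. C2-C8 rises to a double bond. C5-C1 rises to a double bond. C1-C8 drops to a single bond. In the product, C2 is an alkene carbon bonded to the methylene carbon, and C5 is an alkene carbon bonded to the oxygen-bearing carbon. The methyl carbonate group stays on its carbon, and its carbonyl and methoxy parts are drawn alike on both sides. C2 and C5 are drawn as stereocentres in the reactant, and the oxygen-bearing carbon is the one stereocentre drawn in the product.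

How far a bond has come means the share that it has made of its change in Wiberg bond order between the path's two ends; energies are electronic, at B3LYP-D3(BJ)/def2-SVP, in the gas phase, counted from the minimum at the reactant end of the path. 6.0 kcal/mol is the barrier, -38.1 kcal/mol the reaction energy. At the saddle point C2-N9 measures 1.81 Å (bond order 0.60) and N4-C5 measures 1.82 Å (bond order 0.59). On the mean the two breaking bonds have come 35% of their way at the saddle point; the 376 steps of its class computed alike show a median of 39%, eight of ten between 36% and 42%: this step lies at the lower edge of that span, within a point of its end. Halved at the median of their reaction energies, -35.3 kcal/mol, these steps show a median of 38% at the saddle points of the more downhill half and of 39% in the other half: within a point of each other: in this class the two halves do not part; this step is of the more downhill half. Three classes computed alike, in the order of their median reaction energies, each with that median and with the median of how far the bonds have come at its saddle points: this step's own class, 376 steps: -35.3 kcal/mol, 39%; 205 steps of the kind a concerted [3,3] rearrangement of an O-allylic thiono compound to the S-allylic thiolo compound: -11.7 kcal/mol, 42%; 328 steps of the kind a loss of carbon monoxide from a furan-2,3-dione to an alpha-oxoketene: +19.0 kcal/mol, 68%. Eight of ten or more of the steps of this step's class keep within 3 points of its median; allow for as much on a next step of the class.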